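The 4-nitrophenyl member: `[CH2:7]=[N+:1]=[N-:8].O=[N+]([O-])c1ccc([C:2]#[CH:6])cc1>>O=[N+]([O-])c1ccc([C:2]2=[CH:6][CH2:7][N:1]=[N:8]2)cc1`. The ethoxy member: `[CH2:7]=[N+:1]=[N-:8].CCO[C:2]#[CH:6]>>CCO[C:2]1=[CH:6][CH2:7][N:1]=[N:8]1`. As drawn, from left to right, either reaction is a 1,3-dipolar cycloaddition of a diazo compound to an alkyne.

Both members use the same diazo compound, diazomethane: a chain of three atoms in which C7 carries two hydrogens, N1 stands in the middle with a formal plus charge, and N8 at the other end has a formal minus charge. Both also use a terminal alkyne, in which C6 bears one hydrogen and is joined to C2 by a triple bond. In each reaction two new bonds form, C7-C6 and N8-C2, and they close the diazo chain onto the alkyne. No bond breaks outright as drawn: C7-N1 drops to a single bond, and C6-C2 goes from triple to double.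

The one group that is changed sits on C2, an atom that gains a bond. In the 4-nitrophenyl member, C2 carries a benzene ring, with a nitro group on the ring carbon opposite the point of attachment. In the ethoxy member, C2 carries the oxygen of the ethoxy group directly.

Each product is a five-membered ring of C2, C6, C7, N1 and N8, with double bonds between C2 and C6 and between N1 and N8, and with C7 as its methylene carbon. The changed group stands on C2, next to N8.

Which barrier is the lower is said only for gaps over 1.0 kcal/mol; no structure is optimised anew for either level: the geometries are those of B3LYP-D3(BJ)/def2-SVP; the two barriers have the same kind of zero: the separated molecules; the barriers are given in electronic energy, in the gas phase. The barriers at B3LYP-D3(BJ)/def2-SVP are 10.3 kcal/mol for the 4-nitrophenyl member and 14.0 kcal/mol for the ethoxy member; the gap is 3.7 kcal/mol, and the lower barrier is the 4-nitrophenyl member's. The 4-nitrophenyl member's barrier stands at 12.0 kcal/mol and the ethoxy member's at 16.4 kcal/mol at B3LYP-D3(BJ)/def2-TZVP: the 4-nitrophenyl member has the lower barrier, by 4.4 kcal/mol. From B3LYP-D3(BJ)/def2-SVP to B3LYP-D3(BJ)/def2-TZVP the 4-nitrophenyl member's barrier moves by +1.7 kcal/mol and the ethoxy member's by +2.4 kcal/mol; the ethoxy member's barrier less the 4-nitrophenyl member's makes a gap of +3.7 kcal/mol before the change and of +4.4 kcal/mol after, a move of 0.7 kcal/mol. Among 327 counted pairs that 313 reactions of the class form, a barrier's move has a median size of 2.4 kcal/mol, a gap's move one of 0.4 kcal/mol, and eight of ten gaps move by no more than 1.0 kcal/mol; among the 226 pairs with a called gap at B3LYP-D3(BJ)/def2-SVP the order is the same at B3LYP-D3(BJ)/def2-TZVP for 201, the other way round for 1 and too close to call for 24; this pair is one of those counted. Turning to a further pair of the class, the gap at B3LYP-D3(BJ)/def2-TZVP is usually found within 1.0 kcal/mol of the gap at B3LYP-D3(BJ)/def2-SVP; a single barrier is another matter: its median move, 2.4 kcal/mol, is at least twice the gap's, 0.4 kcal/mol; none of these numbers says how accurate either level is. This pair's gap moves by 0.7 kcal/mol, within the allowance of 1.0 kcal/mol; the order of the two holds, with the 4-nitrophenyl member the lower at B3LYP-D3(BJ)/def2-SVP as at B3LYP-D3(BJ)/def2-TZVP.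

How often such an estimate holds was counted on some computed cases of the class; for further cases it may hold less often.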